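As drawn in `C[NH:8][CH:2](N)[N:6]=[C:9](N)N>>C[NH:8][C:9](N)(N)/[N:6]=[CH:2]/N`, C2 carries one hydrogen, an amino group and the methylamino nitrogen N8, and it is tied through N6 to C9, which bears two amino groups. The steps of one class all share one pattern of changing bonds between the same elements; in this step a carbon-nitrogen bond forms, a carbon-nitrogen bond breaks, a carbon-nitrogen single bond becomes a double bond and a carbon-nitrogen double bond becomes a single bond; the members are steps that start from one molecule, taken from a public data set and computed anew. For the class it counts which bonds change and which of them share an atom, nothing else in the molecule; no member has more than 10 non-hydrogen atoms. N6 and the two amino groups on C9 make up a guanidine unit, with the double bond drawn between C9 and N6. N8 bears the methyl group and one hydrogen. C2 is a saturated carbon with three nitrogens attached: N6, N8 and the amino nitrogen. The step carries the methylamino group across N6, from C2 to C9. The new bond N8-C9 forms and C2-N8 breaks. C9-N6 drops to a single bond, and C2-N6 rises to a double bond. At the saddle point the reacting atoms C2, N6, C9 and N8 form a ring of four atoms. New in the product is a saturated C9 bearing four nitrogens, N8 among them, while C2 now bears one hydrogen, an amino group and its double bond to N6, a formamidine unit. Gas phase, electronic energies, barriers from the minimum at the reactant end of the path; the geometries come from B3LYP-D3(BJ)/def2-SVP. -2.4 kcal/mol: by so much this step's barrier moves from B3LYP-D3(BJ)/def2-SVP, 54.9 kcal/mol, to ωB97M-V/def2-TZVP, 52.5 kcal/mol. The 116 steps of its class computed alike show -1.3 kcal/mol in the median for that change, eight of ten between -3.4 kcal/mol and +0.4 kcal/mol: this step lies inside that span. Here the allowance outweighs the class's median move, -1.3 kcal/mol; for a next step computed alike expect the barrier at ωB97M-V/def2-TZVP within 2.1 kcal/mol of its barrier at B3LYP-D3(BJ)/def2-SVP plus the class's median: in the class itself that held for eight of ten or more of the steps. Taken as it is, this step's barrier at B3LYP-D3(BJ)/def2-SVP misses the one at ωB97M-V/def2-TZVP by 2.4 kcal/mol; with the median added it reads 53.6 kcal/mol and misses by 1.1 kcal/mol: within the allowance. This step belongs to the 116 steps counted.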